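The bonds to be made and broken are named by the labels of `O=C(C(F)(F)F)[C:6]#[C:3][CH2:4][O:2][CH:7]=[CH2:5]>>O=C(C(F)(F)F)[C:6]([CH2:5][CH:7]=[O:2])=[C:3]=[CH2:4]`: C5-C6 forms and O2-C4 breaks. The step drawn here, read from left to right, is a propargyl Claisen-type [3,3]-sigmatropic rearrangement to an allene.

The reactant, `[CH2:5]=[CH:7][O:2][CH2:4][C:3]#[C:6]C(=O)C(F)(F)F`, is an open chain with no ring. Read from its vinyl end, it begins with the methylene carbon C5, doubly bonded to C7, which carries one hydrogen and is joined to the ether oxygen O2. O2 links C7 to the methylene carbon C4, and C4 is attached to the alkyne carbon C3. C3 is triply bonded to C6, the alkyne carbon that carries a carbonyl group, and that carbonyl carbon in turn bears a trifluoromethyl group. The carbonyl group and its trifluoromethyl group lie outside the bonds that change, and they stay attached to C6 in the product.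

The two atoms that become bonded, C5 and C6, stand at opposite ends of the chain of reacting atoms, and O2 and C4 stand at its middle. The reacting atoms run C5, C7, O2, C4, C3, C6, and at the saddle point they form a ring of six atoms. Beside the bond that forms and the bond that breaks, four bonds of the chain change their order. C7-O2 rises to a double bond. C5-C7 drops to a single bond. C4-C3 rises to a double bond. C3-C6 drops to a double bond.

The product, `[CH2:4]=[C:3]=[C:6]([CH2:5][CH:7]=[O:2])C(=O)C(F)(F)F`, holds two new groups: an aldehyde at C7, whose carbonyl oxygen is O2, and an allene running C6, C3, C4, with a methylene end at C4. C6 now bears the methylene carbon C5, which ties the allene to the aldehyde.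

On geometries from B3LYP-D3(BJ)/def2-SVP throughout: electronic energies in the gas phase, with barriers from the reactant at its lowest located minimum. This step's barrier is 25.2 kcal/mol at B3LYP/def2-SVP and 22.7 kcal/mol at B3LYP-D3(BJ)/def2-SVP: it moves by -2.5 kcal/mol. Over 112 steps of the class, computed alike, that change has a median of -2.3 kcal/mol; its middle eight tenths run from -3.9 kcal/mol to -1.1 kcal/mol: this step lies inside that span. A next step of this class computed alike: its barrier at B3LYP/def2-SVP plus the class's median, give or take 1.6 kcal/mol, is what to expect at B3LYP-D3(BJ)/def2-SVP: it held in eight of ten or more of these steps. This step's own sum, 22.9 kcal/mol, misses its barrier at B3LYP-D3(BJ)/def2-SVP by 0.2 kcal/mol: within the allowance; with nothing added the two barriers lie 2.5 kcal/mol apart; this step is one of the 112 steps counted.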